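`[CH2:8]=[N+:7]=[N-:1].C1COC([C:6]#[N:5])O1>>C1COC([C:6]2=[N:5][N:1]=[N:7][CH2:8]2)O1`

`[CH2:8]=[N+:7]=[N-:1].FC(F)(F)[C:6]#[N:5]>>FC(F)(F)[C:6]1=[N:5][N:1]=[N:7][CH2:8]1`

The pair shown is made of two reactions of a single class: from left to right as drawn, a 1,3-dipolar cycloaddition of a diazo compound to a cyano group each time.

The 1,3-dioxolan-2-yl member carries a 1,3-dioxolan-2-yl group on C6 at the place where the trifluoromethyl member carries a trifluoromethyl group. On the left-hand side of each reaction stand two separate molecules: the diazo compound common to both members, with its methylene carbon C8 double-bonded to N7, N7 double-bonded to N1, a formal positive charge on N7 and a formal negative charge on N1; and the cyano compound of that member, with C6 triple-bonded to N5. On the right-hand side stands one molecule, a five-membered ring of C6, N5, N1, N7 and C8 with no formal charges. It has two bonds that the left-hand side lacks: C8-C6 joins the methylene carbon to the cyano carbon, and N1-N5 joins the terminal nitrogen of the diazo unit to the cyano nitrogen. No link between atoms is gone, but C8-N7 drops to a single bond and C6-N5 drops to a double bond. The changed group sits directly on C6, an atom whose bonds change: on the left as the substituent of the cyano carbon, on the right as the substituent of the ring carbon bonded to N5 and C8.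

Lower means further towards the negative; at 1.0 kcal/mol or less apart, two reaction energies are too close to call; both reaction energies are defined alike: the difference between the separate, relaxed molecules of the two sides, with the left-hand side subtracted; reactants and products keep their gas-phase structures, and the solvent model is applied to these in a single-point calculation; the reaction energies compared are electronic ones, from the single level B3LYP-D3(BJ)/def2-SVP.

Taken in the gas phase, the reaction energy is -14.7 kcal/mol in the 1,3-dioxolan-2-yl member's case and -18.9 kcal/mol in the trifluoromethyl member's; the two differ by 4.2 kcal/mol, with the trifluoromethyl member the lower.

The 1,3-dioxolan-2-yl member's reaction energy in a conductor-like polarizable continuum model of acetonitrile amounts to -16.0 kcal/mol, the trifluoromethyl member's to -22.5 kcal/mol: the trifluoromethyl member is lower in reaction energy by 6.5 kcal/mol.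

The difference, the trifluoromethyl member's reaction energy less the 1,3-dioxolan-2-yl member's, is what a formal exchange would cost or give: the trifluoromethyl member's reaction forwards together with the 1,3-dioxolan-2-yl member's backwards.

Putting the conductor-like model of acetonitrile in place of the gas phase shifts the 1,3-dioxolan-2-yl member's reaction energy by -1.3 kcal/mol and the trifluoromethyl member's by -3.6 kcal/mol; the difference reads -4.2 kcal/mol in the gas phase and -6.5 kcal/mol in the conductor-like model of acetonitrile and so changes by 2.3 kcal/mol.

Within the class (47 counted pairs from 39 reactions), the median sizes are 1.5 kcal/mol for the shift of a reaction energy and 1.0 kcal/mol for the change of a difference; in eight pairs out of ten the change stays at 2.3 kcal/mol or less; of 38 pairs with a lower member in the gas phase, that member is still the lower in the conductor-like model of acetonitrile in 26, the other one in 1, and the call is too close in 11; this pair is part of that count.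

In the case of one more pair from this class, the difference in the gas phase is kept as the estimate in the conductor-like model of acetonitrile, with 2.3 kcal/mol either way covering eight cases out of ten; the ranking is kept in 26 of 38 ranked pairs; one reaction energy alone shifts by 1.5 kcal/mol in the median, more than the 1.0 kcal/mol of a difference but short of double; what is measured is the change of medium, not the error of the continuum model.

For this pair the rule is off by 2.3 kcal/mol, a miss within the 2.3 kcal/mol that covers eight pairs in ten; the ranking is the same both times: the trifluoromethyl member lies lower in the gas phase and in the conductor-like model of acetonitrile.

How often such an estimate holds was counted on some computed cases of the class; for further cases it may hold less often.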